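`C[C:2]#[N+:1][N-:3]c1ccccc1.Cl[C:8]#[CH:5]`

What sits on the reacting atoms? In the first molecule a methyl group stands on C2 and a phenyl group on N3. C2 and N3 are the two ends of a three-atom chain through N1, with a formal positive charge on N1 and a formal negative charge on N3. In the second molecule a chlorine stands on C8 and a hydrogen on C5, and these two carbons share a triple bond. The reaction as drawn is `C[C:2]#[N+:1][N-:3]c1ccccc1.Cl[C:8]#[CH:5]>>C[c:2]1[n:1][n:3](-c2ccccc2)[c:8](Cl)[cH:5]1`.

As drawn, from left to right, this step is a 1,3-dipolar cycloaddition of a nitrile imine to an alkyne.

Which bonds are new? C2-C5 forms, and N3-C8 forms in the same step. The product holds a five-membered ring.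

What might the structures alone say about the climb? The forecaster thought the nitrile imine a highly reactive dipole. It reasoned that electrons should flow from the dipole into the alkyne. The forecaster expected the chlorine to leave C5 as the more electrophilic site. The phenyl group should add a slight distortion cost, and the methyl group should count for next to nothing. Both partners should reach the saddle point with limited distortion.

And where should the step end? The forecaster reasoned that two pi bonds would be traded for two sigma bonds. A neutral aromatic ring should replace the charge-separated dipole, and that exchange should release energy. The forecaster expected the chlorine on the ring to have a small effect either way.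

How high is the climb in the calculation? For the numbers here, what follows is electronic energy at ωB97M-V/def2-TZVP on geometries from B3LYP-D3(BJ)/def2-SVP in the gas phase, with each barrier counted from the separated molecules, wherever nothing else is named. The computed saddle point stands at a barrier of 7.4 kcal/mol in electronic energy above the separated molecules at ωB97M-V/def2-TZVP//B3LYP-D3(BJ)/def2-SVP in the gas phase.

The blind forecast of 11.0 kcal/mol for the barrier in electronic energy above the separated molecules at ωB97M-V/def2-TZVP//B3LYP-D3(BJ)/def2-SVP in the gas phase proved 3.6 kcal/mol too high.

What do other levels make of the same geometries?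

The barrier in electronic energy above the separated molecules in the gas phase, always with the saddle point and the minima on both sides as optimised at B3LYP-D3(BJ)/def2-SVP, comes to 3.8 kcal/mol at B3LYP-D3(BJ)/def2-SVP, 7.3 kcal/mol at M06-2X/6-311+G(d,p), 3.8 kcal/mol at PBE0-D3(BJ)/def2-SVP, 7.2 kcal/mol at ωB97X-D/def2-SVP and 7.4 kcal/mol at ωB97M-V/def2-TZVP.

Each can be set against the level that supplied the geometries. In the first comparison, going from B3LYP-D3(BJ)/def2-SVP to M06-2X/6-311+G(d,p)//B3LYP-D3(BJ)/def2-SVP, in electronic energy in the gas phase, raises the barrier, counted from the separated molecules, by 3.5 kcal/mol. In the second, going from B3LYP-D3(BJ)/def2-SVP to PBE0-D3(BJ)/def2-SVP//B3LYP-D3(BJ)/def2-SVP, in electronic energy in the gas phase, moves the barrier, counted from the separated molecules, by 0.0 kcal/mol: the two values count as about the same. In the third, going from B3LYP-D3(BJ)/def2-SVP to ωB97X-D/def2-SVP//B3LYP-D3(BJ)/def2-SVP, in electronic energy in the gas phase, raises the barrier, counted from the separated molecules, by 3.4 kcal/mol.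

Where does the step lead?

The path closes with a reaction energy that comes to -109.5 kcal/mol in electronic energy between the minima at the two ends of the path at ωB97M-V/def2-TZVP//B3LYP-D3(BJ)/def2-SVP in the gas phase. Beside it stands a reaction energy that comes to -105.3 kcal/mol in electronic energy between the minima at the two ends of the path at B3LYP-D3(BJ)/def2-SVP in the gas phase. The calculation also has a reaction energy that comes to -112.8 kcal/mol in electronic energy between the separate, relaxed molecules of the two sides at ωB97M-V/def2-TZVP//B3LYP-D3(BJ)/def2-SVP in the gas phase.

On the energy of the whole step, the blind forecast of -75.0 kcal/mol for the reaction energy in electronic energy between the separate, relaxed molecules of the two sides at ωB97M-V/def2-TZVP//B3LYP-D3(BJ)/def2-SVP in the gas phase proved 37.8 kcal/mol too high.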